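Which bonds change between which atoms in the step `Fc1ccc(/[CH:9]=[CH:3]\[CH2:6][N:7]=[N+:1]=[N-:8])cc1>>Fc1ccc([C@H:9]([N:8]=[N+:1]=[N-:7])[CH:3]=[CH2:6])cc1`, and what barrier does the calculation give for it?

The bond N8-C9 has to be made and the bond N7-C6 has to be broken. The step drawn here, read from left to right, is a [3,3]-sigmatropic shift of an allylic azide (Winstein rearrangement).

The reactant is built on a three-carbon unit, C9, C3 and C6, with a fluorophenyl ring on C9 and the azide group on C6. Fluorine stands para to C9 on that ring. C3-C9 is the double bond of the reactant, cis as drawn, with the ring and C6 on the same side. C6 is a methylene carbon bonded to N7, and the azide runs N7, N1, N8, with the formal positive charge on N1 and the formal negative charge on N8. N8 and C9 are the two ends of the chain N8, N1, N7, C6, C3, C9. In the product, C9 carries one hydrogen, the fluorophenyl ring, N8 and C3, and it is a stereocentre, drawn with one configuration. C3-C9 drops to a single bond and C6-C3 rises to a double bond, with C6 as the methylene end of a vinyl group. In the azide of the product, N8 is the atom on carbon and N7 is the open end, with the formal negative charge on N7.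

No structure was relaxed in a solvent model: each such model acts on the gas-phase geometries as they are; barriers are told in electronic energy, at B3LYP-D3(BJ)/def2-SVP; each barrier stands above the reactant at its lowest located minimum. The barrier of this step is 26.4 kcal/mol in the gas phase, 25.5 kcal/mol in a conductor-like polarizable continuum model of toluene; that makes a shift of -0.9 kcal/mol. Looking at all 140 counted steps of this class, this change of medium moves the barrier by -0.9 kcal/mol in the median; -1.4 kcal/mol to -0.4 kcal/mol covers eight of ten steps; this step is one of the counted; it lies within that span. Where a further step of this class comes in, take 0.9 kcal/mol off its barrier in the gas phase to estimate the one in the conductor-like model of toluene; that estimate has a margin of 0.5 kcal/mol (so far does the span reach from its median); the margin takes up the spread of the shift: how near a continuum model comes to a real solvent is another matter; at 0.5 kcal/mol the margin is over half of the median's 0.9 kcal/mol: the rule says which way the barrier shifts rather than how far. For the step at hand, 26.4 kcal/mol less 0.9 kcal/mol gives 25.5 kcal/mol, the very value computed in the conductor-like model of toluene, to the tenth; without the 0.9 kcal/mol of the rule the gap is 0.9 kcal/mol.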